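Look first at what sits on the reacting atoms in `CS(=O)(=O)[N:3]=[N+:7]=[N-:1].O=C1NC(=O)[CH:4]=[CH:9]1>>CS(=O)(=O)[N:3]1[N:7]=[N:1][C@@H:4]2C(=O)NC(=O)[C@H:9]12`. What does N3 carry? A methylsulfonyl group, bonded through its sulfur. N7 is the central nitrogen of the chain, with a formal positive charge, and N1 is the terminal nitrogen, with a formal negative charge and no further substituent. And the other molecule? C4 and C9 are joined by a double bond, each carries one hydrogen, and each is bonded to a carbonyl carbon of a five-membered imide ring.

What must change to reach the product? N3 bonds to C9 and N1 bonds to C4, so two bonds form, N3-C9 and N1-C4. C9-C4 drops to a single bond, and so does N3-N7. In the drawn product, N3, N7, N1, C4 and C9 make a new five-membered ring, fused to the imide ring. The step drawn here, read from left to right, is a 1,3-dipolar cycloaddition of an azide to an alkene.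

The saddle point and the minima on both sides were optimised at B3LYP-D3(BJ)/def2-SVP in the gas phase, and every other level you meet here is a single point on those geometries. At the saddle point the reacting atoms form a ring of five atoms. How high is the barrier, and how far does the number differ from level to level?

For what comes now, unless something else is named, barriers are counted from the separated molecules and given in electronic energy, in the gas phase, at B3LYP-D3(BJ)/def2-SVP. The geometry's own level gives a barrier of 10.2 kcal/mol at B3LYP-D3(BJ)/def2-SVP in the gas phase, in electronic energy, above the separated molecules. What do the others give? You start with a barrier of 19.0 kcal/mol at B3LYP/6-31G(d)//B3LYP-D3(BJ)/def2-SVP in the gas phase, in electronic energy, above the separated molecules. Next comes a barrier of 9.9 kcal/mol at PBE0-D3(BJ)/def2-SVP//B3LYP-D3(BJ)/def2-SVP in the gas phase, in electronic energy, above the separated molecules. Then you have a barrier of 21.7 kcal/mol at M06-2X/def2-TZVP//B3LYP-D3(BJ)/def2-SVP in the gas phase, in electronic energy, above the separated molecules. The calculation also yields a barrier of 15.0 kcal/mol at ωB97X-D/def2-SVP//B3LYP-D3(BJ)/def2-SVP in the gas phase, in electronic energy, above the separated molecules. Beside it stands a barrier of 21.8 kcal/mol at ωB97X-D/def2-TZVP//B3LYP-D3(BJ)/def2-SVP in the gas phase, in electronic energy, above the separated molecules.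

Now the reaction energies: where does the product stand against the reactants? The geometry's own level gives a reaction energy of -25.4 kcal/mol at B3LYP-D3(BJ)/def2-SVP in the gas phase, in electronic energy, between the separate, relaxed molecules of the two sides. In the same order as before, you start with a reaction energy of -17.6 kcal/mol at B3LYP/6-31G(d)//B3LYP-D3(BJ)/def2-SVP in the gas phase, in electronic energy, between the separate, relaxed molecules of the two sides. Next comes a reaction energy of -32.9 kcal/mol at PBE0-D3(BJ)/def2-SVP//B3LYP-D3(BJ)/def2-SVP in the gas phase, in electronic energy, between the separate, relaxed molecules of the two sides. Then you have a reaction energy of -22.0 kcal/mol at M06-2X/def2-TZVP//B3LYP-D3(BJ)/def2-SVP in the gas phase, in electronic energy, between the separate, relaxed molecules of the two sides. The calculation also yields a reaction energy of -31.6 kcal/mol at ωB97X-D/def2-SVP//B3LYP-D3(BJ)/def2-SVP in the gas phase, in electronic energy, between the separate, relaxed molecules of the two sides. Beside it stands a reaction energy of -22.9 kcal/mol at ωB97X-D/def2-TZVP//B3LYP-D3(BJ)/def2-SVP in the gas phase, in electronic energy, between the separate, relaxed molecules of the two sides.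

How large is each shift in the barrier, then? Take the levels once more in that order. Going from B3LYP-D3(BJ)/def2-SVP to B3LYP/6-31G(d)//B3LYP-D3(BJ)/def2-SVP, in electronic energy in the gas phase, raises the barrier, counted from the separated molecules, by 8.8 kcal/mol. Next, going from B3LYP-D3(BJ)/def2-SVP to PBE0-D3(BJ)/def2-SVP//B3LYP-D3(BJ)/def2-SVP, in electronic energy in the gas phase, moves the barrier, counted from the separated molecules, by 0.3 kcal/mol: the two values count as about the same. Then, going from B3LYP-D3(BJ)/def2-SVP to M06-2X/def2-TZVP//B3LYP-D3(BJ)/def2-SVP, in electronic energy in the gas phase, raises the barrier, counted from the separated molecules, by 11.5 kcal/mol. For the fourth level, going from B3LYP-D3(BJ)/def2-SVP to ωB97X-D/def2-SVP//B3LYP-D3(BJ)/def2-SVP, in electronic energy in the gas phase, raises the barrier, counted from the separated molecules, by 4.8 kcal/mol. And for the fifth, going from B3LYP-D3(BJ)/def2-SVP to ωB97X-D/def2-TZVP//B3LYP-D3(BJ)/def2-SVP, in electronic energy in the gas phase, raises the barrier, counted from the separated molecules, by 11.6 kcal/mol.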